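The bonds to be made in `CC[C:4](=[O:2])[CH:9]=[C:7]=[O:5].[CH:3]#[CH:1]>>CC[c:4]1[o:2][cH:3][cH:1][c:7](=[O:5])[cH:9]1` are O2-C3 and C7-C1, and the drawing marks none for outright breaking; what happens to the rest is a change of order in four bonds already present. The step drawn here, read from left to right, is a [4+2] cycloaddition of an alpha-oxoketene with an alkyne to a 4H-pyran-4-one.

Start with the partner `CC[C:4](=[O:2])[CH:9]=[C:7]=[O:5]`, which has a ketone and a ketene on one short chain. The ketone carbon C4 has O2 on it as a double bond, an ethyl group as its other substituent, and a single bond to C9. C9 carries one hydrogen and stands between the two carbonyl-type groups, double-bonded to C7, and C7 in turn is double-bonded to O5. So the chain O2, C4, C9, C7 is the four-atom unit of the step. The other partner, `[CH:3]#[CH:1]`, is the bare alkyne: C3 and C1 each carry one hydrogen and nothing else, and the triple bond between them is what this partner brings.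

Now join the ends. O2 takes C3 as a new bond at one end of the chain, and at the other end C7, the ketene carbon, which has no hydrogen on it, takes C1 as a new bond. With those two links the atoms O2, C3, C1, C7, C9 and C4 make a closed loop. Along the chain the drawn bonds then shift: O2-C4 drops to a single bond, C4-C9 rises to a double bond, and C9-C7 drops to a single bond. C3-C1 goes from triple as drawn to double as drawn. C7-O5 is drawn double on both sides.

The product `CC[c:4]1[cH:9][c:7](=[O:5])[cH:1][cH:3][o:2]1` has a six-membered ring of five carbons and one oxygen. In it the ethyl group stands on C4, right beside the ring oxygen O2. C9 with its hydrogen lies between C4 and C7, O5 stands on C7 outside the ring, and C3 and C1 still have their hydrogens, C3 beside O2 and C1 beside C7. The ethyl group is the one alkyl group anywhere in the system, and its carbon C4 is bonded to O2, one of the two oxygen and carbon atoms of the new bond O2-C3.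

A bond's progress is the share made of its change in Wiberg bond order from end to end of the path; the energies, electronic, in the gas phase, at B3LYP-D3(BJ)/def2-SVP, count from the complex of the two partners. The step has a barrier of 20.5 kcal/mol and a reaction energy of -58.6 kcal/mol. The saddle point in numbers: O2-C3 2.17 Å (bond order 0.20) and C7-C1 2.11 Å (bond order 0.31). On the mean the two forming bonds have come 23% of their way at the saddle point; the 244 steps of its class computed alike show a median of 24%, eight of ten between 15% and 27%: this step lies inside that span. Halved at the median of their reaction energies, -58.4 kcal/mol, these steps show a median of 23% at the saddle points of the more downhill half and of 25% in the other half: in this class the bonds have come less far at the saddle points of the more downhill steps; this step is of the more downhill half. From class to class: of the 154 classes computed alike, the third whose median reaction energies are the most downhill (-108.0 kcal/mol to -35.0 kcal/mol) has its classes' saddle points at a median of 26%, the middle third 39%, the third at the uphill end (-10.0 kcal/mol to +38.3 kcal/mol) 51%; this step's class, at -58.4 kcal/mol, is of the first third; for related steps textbooks know this direction, the more downhill the earlier the saddle point, as the Hammond postulate. In 0 of every 100 steps of this step's class the bond that stands in O2-C3's place is further along at the saddle point than the one in C7-C1's, in 67 the other way round; in 33 the two are level or no call can be made; for this step no call can be made. Eight of ten or more of the steps of this step's class keep within 9 points of its median; allow for as much on a next step of the class; less far the more downhill that next step is.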